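Can you walk me through this step bond by bond, and tell me how high its barrier is?

Let us begin with the drawing: `Fc1cccc(/[CH:2]=[CH:5]/[CH2:4][O:7][C:9](C(Cl)(Cl)Cl)=[NH:8])c1>>Fc1cccc([C@@H:2]([NH:8][C:9](C(Cl)(Cl)Cl)=[O:7])[CH:5]=[CH2:4])c1`. C2 carries the fluorophenyl group and is double-bonded to C5. C5 is joined to C4, a methylene carbon, and C4 holds O7. O7 is bonded to C9, and C9 carries the trichloromethyl group and a double bond to N8, which bears one hydrogen.

As drawn, from left to right, this step is a [3,3]-sigmatropic rearrangement of an allylic imidate to an amide (the Overman type).

As drawn, N8-C2 forms and O7-C4 breaks. C9-O7 rises to a double bond and N8-C9 drops to a single bond. C4-C5 rises to a double bond and C5-C2 drops to a single bond.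

Here is what one would expect from the structures alone. The forecaster reasoned that the fluorophenyl group on C2 would support partial positive charge at C2 and C4 in a loose transition state. It reasoned that O7-C4 should therefore break ahead of the forming of N8-C2 in one concerted stage. The forecaster reasoned that swapping the carbon-nitrogen double bond for a stronger carbon-oxygen double bond would release much energy, and that the transition state should be early. The forecaster judged the barrier height from rearrangements of this kind with an aryl group on the alkene.

Now follow the path. In the calculated transition state, N8, C9, O7, C4, C5 and C2 form a ring of six atoms, lying roughly as in the chair form of cyclohexane. Barriers are counted from the minimum at the reactant end of the path; unless something else is named they are given in electronic energy, in the gas phase, at B3LYP-D3(BJ)/def2-SVP. By bond order is meant the Wiberg bond order in the IAO basis, by charge the IAO charge.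

Look at the distances N8-C2 and O7-C4: at 3% of the stretch of the path in which the bonds change the electronic energy at B3LYP-D3(BJ)/def2-SVP in the gas phase is 16.5 kcal/mol above the minimum at the reactant end of the path, with N8-C2 at 2.55 Å (bond order 0.04), O7-C4 at 1.54 Å (0.81).

Where does the transition state lie? The transition state comes at 43% of the stretch of the path in which the bonds change. The blind forecast that the transition state would be early does not hold: the two forming and breaking bonds have made 46% of their change in bond order at the transition state, on average: by that measure (under 40% early, over 60% late) it is central; where it lies on the way, in per cent of the stretch, is another measure.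

How high is it? The calculation gives a barrier of 35.1 kcal/mol in electronic energy above the minimum at the reactant end of the path at ωB97M-V/def2-TZVP//B3LYP-D3(BJ)/def2-SVP in the gas phase. Beside it stands a barrier of 29.0 kcal/mol in electronic energy above the minimum at the reactant end of the path at B3LYP-D3(BJ)/def2-SVP in the gas phase. The blind forecast of 26.0 kcal/mol for the barrier in electronic energy above the minimum at the reactant end of the path at B3LYP-D3(BJ)/def2-SVP in the gas phase was 3.0 kcal/mol too low.

Do the two bonds change together or one after the other? The blind forecast that O7-C4 would change before N8-C2 along the path holds: along the path O7-C4 changes before N8-C2. O7-C4 is half changed at 33% of the stretch of the path in which the bonds change, while N8-C2 is half changed at 61% of that stretch. The blind forecast that the path would run in one stage holds: the path runs in one stage.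

Return to the same two bonds, N8-C2 and O7-C4: at 50% of the stretch of the path in which the bonds change the electronic energy at B3LYP-D3(BJ)/def2-SVP in the gas phase is 28.6 kcal/mol above the minimum at the reactant end of the path, with N8-C2 at 2.18 Å (bond order 0.34), O7-C4 at 2.12 Å (0.25). The point at 50% of that stretch is not the path's end: its energy stands 41.8 kcal/mol above the minimum at the product end of the path. The step carries a -13.2 kcal/mol reaction energy in electronic energy between the minima at the two ends of the path at B3LYP-D3(BJ)/def2-SVP in the gas phase.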